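Read the groups off the drawing first: `COC(=O)C[N+:7](=[CH2:8])[O-:9].FC(F)(F)[CH:6]=[CH2:4]>>COC(=O)C[N:7]1[CH2:8][C@H:6](C(F)(F)F)[CH2:4][O:9]1`. In the left-hand molecule, N7 bears a formal positive charge and O9 a formal negative one. C8 is a bare methylene end, doubly bonded to N7, and N7 also carries a methylene group that leads on to the methyl ester group. In the second molecule, C6 holds the trifluoromethyl group and one hydrogen, while C4 is a bare methylene end.

What has to change to reach the right-hand side? Two bonds form, C8-C6 and O9-C4. C8-N7 drops to a single bond, and so does C6-C4. The product ring runs N7, C8, C6, C4, O9 and back to N7, so it has five members, with the trifluoromethyl group on C6 and the ester-bearing methylene group on N7.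

As drawn, from left to right, this step is a 1,3-dipolar cycloaddition of a nitrone to an alkene.

Where does the saddle point of this step come from? It and the minima on both sides were optimised at B3LYP-D3(BJ)/def2-SVP in gas phase, and every other level here is a single point on those geometries. In the optimised saddle point the reacting atoms form a ring of five atoms, and the shape is exo, with the trifluoromethyl group as the reference group.

What does a change of level do to the barrier of this step, and how high does the barrier then stand? For the energies that come, here the level is B3LYP-D3(BJ)/def2-SVP in the gas phase, energies are told in electronic energy and a barrier is measured from the separated molecules, save where something else is named.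

Begin with the shifts. The first level to try keeps the name of the functional and takes another basis set. In electronic energy in the gas phase, the change from B3LYP-D3(BJ)/def2-SVP to B3LYP-D3(BJ)/def2-TZVP//B3LYP-D3(BJ)/def2-SVP raises the barrier, counted from the separated molecules, by 5.7 kcal/mol.

The second level puts another functional on that same basis set. In electronic energy in the gas phase, the change from B3LYP-D3(BJ)/def2-SVP to M06-2X/def2-TZVP//B3LYP-D3(BJ)/def2-SVP raises the barrier, counted from the separated molecules, by 6.0 kcal/mol.

The third level has a functional and a basis set of its own. In electronic energy in the gas phase, the change from B3LYP-D3(BJ)/def2-SVP to ωB97X-D/6-311+G(d,p)//B3LYP-D3(BJ)/def2-SVP raises the barrier, counted from the separated molecules, by 5.8 kcal/mol.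

How high is the barrier itself at each of the four levels? The step starts with a barrier that comes to 2.5 kcal/mol above the separated molecules, in electronic energy at B3LYP-D3(BJ)/def2-SVP in the gas phase. Beside that stands a barrier that comes to 8.2 kcal/mol above the separated molecules, in electronic energy at B3LYP-D3(BJ)/def2-TZVP//B3LYP-D3(BJ)/def2-SVP in the gas phase. The third entry is a barrier that comes to 8.5 kcal/mol above the separated molecules, in electronic energy at M06-2X/def2-TZVP//B3LYP-D3(BJ)/def2-SVP in the gas phase. The last of the four is a barrier that comes to 8.3 kcal/mol above the separated molecules, in electronic energy at ωB97X-D/6-311+G(d,p)//B3LYP-D3(BJ)/def2-SVP in the gas phase.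

That leaves the two ends of the step: how do the nitrone and the alkene, taken apart, stand against the ring? The calculation assigns the step a reaction energy that comes to -37.2 kcal/mol between the separate, relaxed molecules of the two sides, in electronic energy at B3LYP-D3(BJ)/def2-SVP in the gas phase. Beside that stands a reaction energy that comes to -28.5 kcal/mol between the separate, relaxed molecules of the two sides, in electronic energy at B3LYP-D3(BJ)/def2-TZVP//B3LYP-D3(BJ)/def2-SVP in the gas phase. The third entry is a reaction energy that comes to -38.5 kcal/mol between the separate, relaxed molecules of the two sides, in electronic energy at M06-2X/def2-TZVP//B3LYP-D3(BJ)/def2-SVP in the gas phase. The last of the four is a reaction energy that comes to -37.5 kcal/mol between the separate, relaxed molecules of the two sides, in electronic energy at ωB97X-D/6-311+G(d,p)//B3LYP-D3(BJ)/def2-SVP in the gas phase.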